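Start with what sits on the reacting atoms. The azomethine ylide `C=C/[CH:4]=[N+:8](\C)[CH2-:3]` has two carbon ends on either side of N8: C4 carries a vinyl group and one hydrogen, C3 is a bare methylene, and N8 carries a methyl group. The partner `Cl[C:7]#[CH:1]` is chloroacetylene, with chlorine on C7, hydrogen on C1 and a triple bond between them. So each molecule has one substituted end and one unsubstituted end. The ends can pair up in two ways, and both close a five-membered ring through N8.

The first pairing is the substituted carbon at substituted carbon path: `C=C/[CH:4]=[N+:8](\C)[CH2-:3].Cl[C:7]#[CH:1]>>C=C[C@@H:4]1[N:8](C)[CH2:3][CH:1]=[C:7]1Cl`. Here C4-C7 and C3-C1 form, and the product `C=C[C@H:4]1[C:7](Cl)=[CH:1][CH2:3][N:8]1C` has the chlorine-bearing ring carbon bonded to the vinyl-bearing C4. The second pairing is the substituted carbon at unsubstituted carbon path: `C=C/[CH:4]=[N+:8](\C)[CH2-:3].Cl[C:7]#[CH:1]>>C=C[C@@H:4]1[N:8](C)[CH2:3][C:7](Cl)=[CH:1]1`. Here C4-C1 and C3-C7 form, and the product `C=C[C@H:4]1[CH:1]=[C:7](Cl)[CH2:3][N:8]1C` has the chlorine-bearing ring carbon bonded to the methylene C3. On both paths C4-N8 drops to a single bond. The triple bond of the alkyne ends up as the double bond of the ring.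

Now the regiochemistry. The forecaster reasoned that electrons would flow from the ylide into the alkyne. It reasoned that the vinyl group would spread negative charge away from C4, and that C3 would keep the strongest nucleophilic character. The forecaster thought that the carbon remote from chlorine would be the better electrophilic site, and that negative charge gathering on C7 would be stabilised by the chlorine it carries. C3 reaching for C1 should be the best match of sites. The forecaster judged that chlorine and vinyl passing each other would carry only a mild penalty. The forecaster expected that the substituted carbon at substituted carbon path would have the lower barrier.

Energies are given in electronic energy at ωB97M-V/def2-TZVP//B3LYP-D3(BJ)/def2-SVP in the gas phase and a barrier is counted from the separated molecules, unless something else is named. On the two barriers: the blind forecast that the substituted carbon at substituted carbon path would have the lower barrier does not hold: the barrier in electronic energy above the separated molecules at ωB97M-V/def2-TZVP//B3LYP-D3(BJ)/def2-SVP in the gas phase on the substituted carbon at substituted carbon path, -0.4 kcal/mol, and that on the substituted carbon at unsubstituted carbon path, -0.6 kcal/mol, are about the same. Note the minus signs: a negative barrier means the saddle point lies below the separated molecules in electronic energy. As a gap, the barrier in electronic energy above the separated molecules at ωB97M-V/def2-TZVP//B3LYP-D3(BJ)/def2-SVP in the gas phase of the substituted carbon at unsubstituted carbon path and that of the substituted carbon at substituted carbon path lie 0.2 kcal/mol apart, which counts as about the same. The substituted carbon at unsubstituted carbon path and the substituted carbon at substituted carbon path lie too close to name a winner.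

Next, what the two saddle points look like. The bond orders are of Wiberg's kind, in the IAO basis and the charges are IAO charges, at B3LYP-D3(BJ)/def2-SVP. On position along the path, the transition state is early in both paths. Each path forms two new carbon-carbon bonds, and the question is how they share the work. C3-C7 and C4-C1 are about equally far along at the transition state of the substituted carbon at unsubstituted carbon path. Turning to the other pairing, C3-C1 and C4-C7 are about equally far along at the transition state of the substituted carbon at substituted carbon path. The two paths are about the same in the mean share of their change in bond order that the two forming bonds have made, the charge on C4, the charge on C3 and the synchronicity, all at the transition state.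

What differs between the paths is which alkyne carbon meets which ylide end. The charges to read are those on C1 and C7. Where C7 meets C4 and C1 meets C3, the calculation has -0.15 e on C7 at the transition state of the substituted carbon at substituted carbon path and -0.26 e on C1. Where C1 meets C4 and C7 meets C3, it has -0.27 e on C1 at the transition state of the substituted carbon at unsubstituted carbon path and -0.14 e on C7.

Then the two ring products, which are isomers. The reaction energy in electronic energy between the separate, relaxed molecules of the two sides at ωB97M-V/def2-TZVP//B3LYP-D3(BJ)/def2-SVP in the gas phase on the substituted carbon at substituted carbon path, -91.2 kcal/mol, and that on the substituted carbon at unsubstituted carbon path, -90.6 kcal/mol, are about the same. A final comparison comes from the level that gave the geometries: the barrier in electronic energy above the separated molecules at B3LYP-D3(BJ)/def2-SVP in the gas phase on the substituted carbon at substituted carbon path, -2.4 kcal/mol, and that on the substituted carbon at unsubstituted carbon path, -2.5 kcal/mol, are about the same.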